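`CS[C:6](=[S:5])[O:4][C@H:3](C(C)=O)[CH2:8]c1ccccc1`

On C3 of the reactant sit an acetyl group, one hydrogen and the oxygen O4, and on the neighbouring C8 sit a phenyl group and two hydrogens, one of them named H8: `CS[C:6](=[S:5])[O:4][C@H:3](C(C)=O)[CH2:8]c1ccccc1>>CS[C:6]([SH:5])=[O:4].CC(=O)/[CH:3]=[CH:8]\c1ccccc1`. The step drawn here, read from left to right, is a Chugaev elimination.

In the reactant `CS[C:6](=[S:5])[O:4][C@@H:3]([CH2:8]c1ccccc1)C(C)=O`, O4 links C3 to C6, the central carbon of a dithiocarbonate unit, and C6 carries a methylthio group as well as the doubly bonded sulfur S5. C3 is a stereocentre as drawn. The carbonyl carbon of the acetyl group stands directly on C3, and the phenyl ring stands directly on C8. The methylthio, acetyl and phenyl groups hold none of the labelled reacting atoms apart from their points of attachment, and their own bonds stay as drawn.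

The reacting atoms run as a chain from S5 through C6, O4, C3 and C8 to H8, and at the saddle point they form a ring of six atoms. The H8-S5 bond forms and the H8-C8 bond breaks. The C3-O4 bond breaks as well. C8-C3 rises to a double bond, O4-C6 rises to a double bond, and C6-S5 drops to a single bond.

One reactant gives two products. In `CS[C:6](=[O:4])[SH:5]`, C6 now bears a carbonyl oxygen and a thiol sulfur next to the methylthio group. In `CC(=O)/[CH:3]=[CH:8]\c1ccccc1`, the new alkene has the acetyl group and one hydrogen on C3, the phenyl group and one hydrogen on C8, with acetyl and phenyl drawn cis.

Electronic energies in the gas phase, barriers from the reactant at its lowest located minimum; both levels on geometries from B3LYP-D3(BJ)/def2-SVP. The barrier of this step: 43.2 kcal/mol at B3LYP-D3(BJ)/def2-SVP; 42.0 kcal/mol at B3LYP-D3(BJ)/def2-TZVP; the move, -1.2 kcal/mol. Over 94 steps of the class, computed alike, that change has a median of -1.6 kcal/mol; its middle eight tenths run from -2.3 kcal/mol to -1.0 kcal/mol: this step lies inside that span. What to allow for on a next step of this class computed alike: 0.7 kcal/mol around the barrier at B3LYP-D3(BJ)/def2-SVP with the class's median added, as in eight of ten or more of these steps. On this step itself 43.2 kcal/mol with the median added gives 41.6 kcal/mol, 0.4 kcal/mol from the 42.0 kcal/mol at B3LYP-D3(BJ)/def2-TZVP: within that allowance; with nothing added the two barriers lie 1.2 kcal/mol apart; this step is itself among the 94 steps counted. On the same geometries the more reliable ωB97M-V/def2-TZVP gives this step a barrier of 51.0 kcal/mol.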